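The forecaster pictured `c1c(C#N)c[c:9](c(-c2nc(CC(=O)NCc3ccccc3)cs2)n1)[O-:1].[CH2:5]([Br:3])C=C>>C(c1csc(n1)-c1ncc(C#N)c[c:9]1[O:1][CH2:5]C=C)C(NCc1ccccc1)=O.[Br-:3]` as an attack of O1 on C5 from the back, with bromide leaving from the opposite side. In the drawing, O1 is bonded to C9 of a pyridine ring that also bears a cyano group and a thiazole, and C5 is the allylic carbon bonded to Br3. O1-C5 forms and C5-Br3 breaks.

The forecaster reasoned that the oxide would be a poor nucleophile for an anion because its charge would spread into the pyridine ring and on into the thiazole. The ring nitrogen and the cyano group should help that spreading. This stabilised charge should raise the barrier compared with a simple alkoxide. Against that, the forecaster thought that the allylic carbon would be unhindered. The neighbouring vinyl group should overlap with the partial p orbital at C5, and that overlap should lower the barrier. Bromide was expected to be a good leaving group. The forecaster assumed that contacts between the allyl hydrogens and the anion would hold the two partners in a well. The amide hydrogen might help, and the deeper well should add to the barrier.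

For the geometry, the forecaster reasoned that handing a spread-out charge to bromide would release only a limited amount of energy. It concluded that the transition state should be fairly central. C5-Br3 should be clearly stretched there, and O1-C5 should stay clearly longer than the final ether bond.

What happens here is a displacement of halide from an alkyl halide by an aryloxide. The neural network potential OrbMol v2 gave both geometries and energies. On the energy, counting starts at the partners' complex, in gas-phase electronic energy, unless said otherwise. The climb comes out as a barrier of 18.4 kcal/mol: the blind forecast of 14.0 kcal/mol for the barrier lay 4.4 kcal/mol too low. The barrier comes from a single starting conformer.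

The structure of the saddle point comes next. The three reacting atoms around C5 appear with O1-C5-Br3 at 167° at the saddle. On the bonding, charges and Wiberg bond orders were computed with GFN2-xTB. The optimised structure has O1-C5 with a bond order of 0.34 at the saddle point and C5-Br3 with a bond order of 0.43, beside C9-O1 with a bond order of 1.34.

The carbon-bromine bond is the next question. The reactant has C5-Br3 at 1.97 Å at the path's reactant end. The saddle point shows C5-Br3 measuring 2.52 Å at the saddle point; the guess of 2.33 Å for C5-Br3 came out 0.19 Å too short. The same question goes to the carbon-oxygen bond of the ether. The product has an O1-C5 separation of 1.44 Å at the path's product end. The saddle point has O1-C5 of length 1.98 Å in the transition state; the guess of 1.98 Å for O1-C5 proved right to the printed digit. The potential approximates ωB97M-V in def2-TZVPD.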